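On seeing two molecules of the same ketene, the forecaster thought of a head-to-tail joining into a four-membered ring with two carbonyl groups across from each other. The forecaster reasoned that the carbonyl carbon of each molecule would be the electrophilic site. It reasoned that the chlorinated end carbon would be the nucleophilic one. Each new bond would then link an end of one kind to an end of the other kind.

What do the drawn structures say? The whole change reads `O=[C:2]=[CH:9]Cl.O=[C:5]=[CH:3]Cl>>O=[C:2]1[C@H:9](Cl)[C:5](=O)[C@@H:3]1Cl`. For the names used below, partner A is `O=C=CCl`, which bears C2 and C9, and partner B is `O=C=CCl`, which bears C3 and C5. C9-C5 forms and C2-C3 forms, and these close the ring. Each chlorinated carbon ends up between two carbonyl carbons.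

How would the two bonds share the work? The forecaster expected a single event in which one bond runs on while the other waits. It reasoned that the end carbon of one ketene would attack the carbonyl carbon of the other, and that the second bond would close only afterwards. The forecaster assumed that C2-C3 would be the advanced bond and that C9-C5 would be the waiting one. One length was therefore expected to be close to bonding distance and the other to stay long.

How high would the climb be? The forecaster argued that the chlorine atoms would sharpen the electrophilic carbon and dampen the nucleophilic one, and that these effects would partly cancel. It thought that giving up a stable cumulene for a small ring would cost a real barrier. The forecaster judged that the transition state would be neither very early nor very late, so it expected a central one.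

Now the geometry of the saddle point. It is a true one, with a single imaginary frequency of 356i cm-1. The optimised structure has C9-C5 measuring 1.91 Å at the transition state. On this distance, the forecast of 2.50 Å for C9-C5 is 0.59 Å longer than the calculated value.

What of the other contact? In the same structure one finds C2-C3 measuring 2.73 Å. The forecast of 1.90 Å for C2-C3 is 0.83 Å shorter than the calculated value. At the end of the path stand C9-C5 measuring 1.55 Å at the product end of the path and C2-C3 measuring 1.55 Å.

Which motion carries the system over the top? The answer lies in the vibration: of the stretching of the two forming bonds in the imaginary mode, C9-C5 makes up 87%.

How is the charge shared between the two molecules? A word on definitions comes here: the charges are IAO charges and the bond orders are of Wiberg's kind, in the IAO basis, at B3LYP-D3(BJ)/def2-SVP. Across the pair, partner A has given up 0.25 e of charge at the transition state, and partner B has taken up 0.25 e of charge at the transition state. The attacking carbon carries -0.37 e on C9 at the reactant end of the path and -0.28 e on C9 at the transition state. The carbon that it attacks carries 0.42 e on C5 at the reactant end of the path and 0.33 e on C5 at the transition state.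

What does the climb cost? As a convention, what follows is electronic energy at ωB97M-V/def2-TZVP on geometries from B3LYP-D3(BJ)/def2-SVP in the gas phase wherever nothing else is named, with each barrier counted from the separated molecules. The reaction as a whole has a reaction energy in electronic energy between the separate, relaxed molecules of the two sides at ωB97M-V/def2-TZVP//B3LYP-D3(BJ)/def2-SVP in the gas phase that comes to -32.9 kcal/mol. Over the saddle point the calculation finds a 13.0 kcal/mol barrier in electronic energy above the separated molecules at ωB97M-V/def2-TZVP//B3LYP-D3(BJ)/def2-SVP in the gas phase. Set against that number, the blind forecast of 30.0 kcal/mol for the barrier in electronic energy above the separated molecules at ωB97M-V/def2-TZVP//B3LYP-D3(BJ)/def2-SVP in the gas phase lies 17.0 kcal/mol over the calculated value.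

Where on the way from the two ketenes to the ring does the saddle point lie? By bond order, C9-C5 has covered 49% of the way to its product bond order at the transition state, while C2-C3 has covered 13% of the way to its product bond order. Over both, the two forming bonds have made 31% of their change in bond order on average. As to its place on the path, the blind forecast that the transition state would be central does not hold: the transition state is early.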